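Look with me at what sits on the reacting atoms of this step: `N[N:4](O)[C:7](=O)[O:9][CH3:8]>>N[N:4](O)[CH3:8].O=[C:7]=[O:9]`. What changes in this step is this: a carbon-nitrogen bond forms, a carbon-nitrogen bond breaks, a carbon-oxygen bond breaks and a carbon-oxygen single bond becomes a double bond; the class of this step holds steps that start from one molecule, taken from two public data sets and computed anew, that share one pattern of such changes with it. Membership goes by the changing bonds and by which of them share an atom, not by what else the molecule bears; the largest member has 10 non-hydrogen atoms.

Start on the left, with the single reactant, `[CH3:8][O:9][C:7](=O)[N:4](N)O`. What does N4 carry? You find three groups on it: an amino group, a hydroxyl group and the carbonyl carbon C7, and no hydrogen of its own. C7 bears a doubly bonded oxygen and the singly bonded oxygen O9, and O9 carries the methyl group with its carbon C8. What joins N4 to C8 as drawn? A chain through C7 and O9, in a molecule that has no ring.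

Now take the reacting atoms one at a time. What happens at the methyl carbon C8? It exchanges its partner: C8-O9 breaks and C8-N4 forms. And at the carbonyl carbon C7? N4-C7 breaks, and C7-O9 rises to a double bond. At the saddle point, N4, C7, O9 and C8 form a ring of four atoms.

What is new on the right? You have two molecules: N4 now bears the methyl group, in `CN(N)O`, and C7 has two double bonds to oxygen, one of them to O9, in carbon dioxide, `O=C=O`.

Electronic energies in the gas phase, barriers from the minimum at the reactant end of the path; both levels on geometries from B3LYP-D3(BJ)/def2-SVP. +2.2 kcal/mol: by so much this step's barrier moves from B3LYP-D3(BJ)/def2-SVP, 57.1 kcal/mol, to ωB97M-V/def2-TZVP, 59.3 kcal/mol. The class's own record, 128 steps computed alike: a median move of +1.0 kcal/mol, eight of ten from -1.4 kcal/mol to +4.9 kcal/mol: this step lies inside that span. The class moves by +1.0 kcal/mol in the median, by less than its allowance; on a single step the median may help or not; for a next step of this class computed alike, add the class's median to its barrier at B3LYP-D3(BJ)/def2-SVP and allow 3.9 kcal/mol either way for the barrier at ωB97M-V/def2-TZVP: it held in eight of ten or more of these steps. With nothing added this step's barrier at B3LYP-D3(BJ)/def2-SVP lies 2.2 kcal/mol from the one at ωB97M-V/def2-TZVP; the class's median brings it to 58.1 kcal/mol, which is 1.2 kcal/mol off: within the allowance. This step belongs to the 128 steps counted.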